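A methoxy group, a cyano group and a fused ring sit beside the moving bond in both drawings, and I look at them first: `c1c(CC)ccc(-c2nc3n(-c4ccccc4)nc([c:10]3[c:2]([c:5]2[C:6]#N)-[c:7]2[cH:8]ccc[c:4]2[O:9]C)[CH3:1])c1`, case A, and `c1cc[c:13]([c:18](-[c:15]2[c:16]3c([C@@H]4C[C@@H](C4(C)C)[CH2:14]3)nc(O)[c:12]2C#N)[cH:17]1)[O:11]C`, case B. Each drawing joins a methoxy-bearing benzene ring to a pyridine ring, and the pyridine ring holds the cyano group and the fused ring on the flanks of that bond. The fused rings differ. Case A has an aromatic pyrazole ring with a methyl group and a phenyl group on it. Case B has a saturated bridged carbon ring, with a pair of methyl groups on the bridge, and its pyridine ring also bears a hydroxyl group. In each the step is the passage of two linked aromatic rings through one plane. I follow C2-C7 in case A and C18-C15 in case B. Both energies and geometries were produced by a neural network potential, OrbMol v2. I take case A first. Of the four atoms beside the axis of case A, C4 bears a methoxy group, C8 bears a hydrogen, C10 belongs to a fused ring and C5 bears a cyano group. In the flat form of case A C10 lines up with C8, and C5 with C4. Now I run the turn in my head. At the saddle point the twist about C2-C7 of case A comes to 4°; it is about 60° before the turn and about 65° after the turn. The torsion angle C10-C2-C7-C4 of case A is -177° in the transition structure. Before the turn C2-C7 of case A is 1.48 Å, at the transition state 1.49 Å, after the turn 1.48 Å. The angle C10-C2-C7 of case A moves from 122° through 121° at the saddle point to 122°. H1 sits on the methyl group of the pyrazole ring, and H8 sits on C8. On the edge where C10 of case A faces C8, the closest contact at the saddle point is H1···H8 at 2.02 Å. C6 is the cyano carbon, and O9 is the methoxy oxygen. At the transition state, where C5 of case A meets C4, C6···O9 is down to 2.43 Å. I move to case B. Around C18-C15 of case B, C17 bears a hydrogen, C13 bears a methoxy group, C16 belongs to a fused ring and C12 bears a cyano group. In the flat form of case B C13 lines up with C16, and C17 with C12. The angle between the two ring planes of case B reads 1° in the transition structure, against about 70° before the turn and about 70° after the turn. O11 is the methoxy oxygen, and H14 sits on the ring methylene carbon bonded to C16. Where C13 of case B passes C16, O11···H14 closes to 2.07 Å in the transition structure. Now I turn to the energies. The scale is gas-phase electronic energy, from the starting minimum. I read a saddle point 24.5 kcal/mol above the start for case A and a barrier of 31.2 kcal/mol for case B. Each barrier comes from one starting conformer only. End minus start of case A is 0.0 kcal/mol, too little to call one the lower. The end of case B lies at 0.6 kcal/mol against the start, which counts as level. The barrier of case B is 6.7 kcal/mol higher than that of case A. I look past the axis now, at the pyrazole ring and the bridged ring. The molecules differ in more than the groups beside the axis. I think about my route as well. One saddle point was found per molecule, and more may exist. I keep the energy scale in view too. The potential imitates ωB97M-V in def2-TZVPD.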